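The structures in `O=c1[c:6](c(C(=O)NCc2ccc(F)cc2)c2c(cccc2)[nH]1)[O-:3].[CH3:8][Cl:4]>>[nH]1c([c:6](c(c2ccccc21)C(=O)NCc1ccc(F)cc1)[O:3][CH3:8])=O.[Cl-:4]` place a formal negative charge on O3, and O3 sits on the ring carbon C6. One neighbour of C6 is a ring carbonyl carbon, which is bonded to a ring nitrogen bearing hydrogen. The other neighbour is the ring carbon that carries the amide group, whose nitrogen bears a benzyl group with fluorine in the para position. In the chloromethane, C8 is a methyl carbon bonded to Cl4. Between the two sides O3-C8 forms and C8-Cl4 breaks, and the products are a methoxy group on C6 and a chloride ion. The change drawn is a halide displacement at carbon by an aryloxide.

How high is the saddle point between these two sides? Is that height one number or several, and what does each number refer to? An energy needs a convention: barriers start from the separated molecules, in gas-phase electronic energy, except where stated. Behind the energies and geometries stands OrbMol v2, which is a neural network potential. The calculation places this saddle point at a barrier of 16.7 kcal/mol in electronic energy above the isolated molecules. The barrier is that of a single starting conformer.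

Next comes the kind of energy. In the treatment of low modes after Grimme, the entropy of each vibration lies between that of a harmonic oscillator and that of a free rotor, the softer the vibration the closer to the rotor, while zero-point energy and enthalpy stay harmonic. The barrier measured from the separated molecules rises by 11.8 kcal/mol when free energy (low modes treated after Grimme, 1 atm and 298 K) takes the place of electronic energy. The step then stands at a barrier of 28.5 kcal/mol in free energy above the separated molecules.

From where is the barrier counted? Two partners allow a second answer. In electronic energy, the same saddle point carries a barrier of 25.9 kcal/mol in electronic energy above the two partners' complex. Counting from the two partners' complex instead of the separate molecules adds 9.2 kcal/mol to the electronic barrier. For free energy, the second count gives a barrier of 27.2 kcal/mol in free energy above the two partners' complex. The potential approximates ωB97M-V/def2-TZVPD.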